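What changes in the step `C[B:2](C)[CH2:8][C:4](c1cccc([N+](=O)[O-])c1)=[O:9]>>C[B:2](C)[O:9][C:4](c1cccc([N+](=O)[O-])c1)=[CH2:8]`, and what barrier does it have in two kinds of calculation? B2-O9 has to form and B2-C8 has to break. C8-C4 rises to a double bond. C4-O9 drops to a single bond. As drawn, from left to right, this step is a 1,3-shift of boron from carbon to oxygen in an alpha-boryl ketone. The reactant is a ketone. Its carbonyl carbon C4 is double-bonded to O9 and carries two further substituents: the methylene carbon C8 and a benzene ring. That ring bears a nitro group meta to the ring carbon joined to C4. The nitro group is drawn with a positive nitrogen and a negative oxygen, and the molecule is neutral overall. C8 bears two hydrogens and links C4 to boron. B2 is three-coordinate, bound to C8 and to two methyl groups. O9 is bound to C4 alone. The chain of labelled atoms runs B2, C8, C4, O9, with boron at one end and oxygen at the other, and B2 and O9 share no bond in the reactant. The benzene ring, the nitro group and the two methyl groups on B2 are drawn alike on both sides, and none of their bonds changes. What is new in the product is the boron-oxygen bond and a terminal carbon-carbon double bond: B2 now bears O9 in place of C8, O9 bridges C4 and B2, and C8 is a methylene end double-bonded to C4. Barriers from the reactant at its lowest located minimum, in electronic energy, in the gas phase, on geometries optimised at B3LYP-D3(BJ)/def2-SVP. This step's barrier reads 10.8 kcal/mol at B3LYP-D3(BJ)/def2-SVP and 9.8 kcal/mol at ωB97M-V/def2-TZVP, a move by -1.0 kcal/mol. Eight of ten of the 50 steps of its class computed alike show a move between -2.9 kcal/mol and -0.8 kcal/mol, with a median of -1.9 kcal/mol: this step lies inside that span. For a next step of this class computed alike: add the class's median to the barrier at B3LYP-D3(BJ)/def2-SVP and allow for 1.1 kcal/mol: in eight of ten or more of these steps the sum lay that near the barrier at ωB97M-V/def2-TZVP. For this step the sum is 8.9 kcal/mol and the barrier at ωB97M-V/def2-TZVP 9.8 kcal/mol: 0.9 kcal/mol apart, within the allowance; with nothing added the two barriers lie 1.0 kcal/mol apart; this step is one of the 50 steps counted.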